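Which bonds are made and which are broken in `CO[C:9](=[S:4])[O:5][c:1]1ccc(-c2ccc(C#N)cc2)cc1>>CO[C:9]([S:4][c:1]1ccc(-c2ccc(C#N)cc2)cc1)=[O:5]`, and what does each molecule look like?

The bond to make is C1-S4, and the bond to break is C1-O5. The step drawn here, read from left to right, is a 1,3 shift of an aryl group from oxygen to sulfur in O-aryl thiono compounds.

Take the left side of the drawing. The reactant `CO[C:9](=[S:4])[O:5][c:1]1ccc(-c2ccc(C#N)cc2)cc1` is a thiocarbonate built around C9, a carbon with three partners and no hydrogen: a methoxy group, O5 through a single bond, and S4 through a double bond. O5 links C9 to the ring carbon C1, which gives O5 two carbon partners, while S4 has C9 as its only partner.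

The right side, `CO[C:9](=[O:5])[S:4][c:1]1ccc(-c2ccc(C#N)cc2)cc1`, is an isomer of the reactant and a thiocarbonate too, now with a carbon-oxygen double bond in place of the carbon-sulfur one. Here S4 is the bridging atom, with C9 on one side and C1 on the other, and O5 is a terminal carbonyl oxygen. The drawing also changes around C9: O5-C9 rises to a double bond and C9-S4 drops to a single bond.

C1 is a carbon of a benzene ring, and both of its ring neighbours carry hydrogen. At the para position to C1, this ring is joined through a single bond to a second benzene ring, and that second ring bears a cyano group para to the link. Neither structure carries a formal charge.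

Each reaction energy is taken between the reactant and the product, each at its lowest located minimum; the two levels differ in how the energy is computed, not in the structures: the geometries are those of B3LYP-D3(BJ)/def2-SVP; all energies are electronic energies in the gas phase. At B3LYP-D3(BJ)/def2-SVP this step's reaction energy is -13.1 kcal/mol; at B3LYP-D3(BJ)/def2-TZVP it is -16.0 kcal/mol; the shift is -2.9 kcal/mol. Over 253 counted steps of this class, the median shift is -2.4 kcal/mol, with eight of ten between -2.9 kcal/mol and -2.2 kcal/mol; among those counted, this step lies at the lower end of that span. For a further step of this class, take 2.4 kcal/mol off its reaction energy at B3LYP-D3(BJ)/def2-SVP to estimate the one at B3LYP-D3(BJ)/def2-TZVP, give or take 0.5 kcal/mol, that span's farthest reach from its median; what the margin covers is the shift's spread among the counted steps, not the error of either level. Worked on this step, -13.1 kcal/mol less 2.4 kcal/mol makes -15.5 kcal/mol; at B3LYP-D3(BJ)/def2-TZVP the calculation gives -16.0 kcal/mol; the difference, 0.5 kcal/mol, is inside the margin; without the median shift the two values lie 2.9 kcal/mol apart.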